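`C[C:2]1=[C:6](Br)[CH2:1][O:9][S@:8](=O)[CH2:4]1>>C[C:2]([C:6](Br)=[CH2:1])=[CH2:4].O=[S:8]=[O:9]`

`COC(=O)[C:6]1=[C:2](C)[CH2:4][S@@:8](=O)[O:9][CH2:1]1>>COC(=O)[C:6]([C:2](C)=[CH2:4])=[CH2:1].O=[S:8]=[O:9]`

As drawn, from left to right, either reaction is a retro-hetero-Diels-Alder loss of sulfur dioxide from a sultine to a diene.

Same in both: a six-membered ring running C1, O9, S8, C4, C2, C6 and back to C1. S8 carries a second oxygen, doubly bonded and outside the ring, and C2 carries a methyl group. C1 and C4 are the ring methylene carbons; C1 is bound to O9 and C4 to S8. The ring double bond lies between C2 and C6.

Two bonds break, for both members: C4-S8 and C1-O9. The remaining changes are among atoms already joined: C4-C2 rises to a double bond, C6-C1 rises to a double bond, O9-S8 rises to a double bond, and C2-C6 drops to a single bond.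

The one change is the group on C6: a bromine atom in the bromo member, a methoxycarbonyl group, attached through its carbonyl carbon, in the methoxycarbonyl member. Note for later: this group stands directly on a reacting atom. C6 keeps all its neighbours, and it is bound to C1, the carbon that parts from O9.

Products: sulfur dioxide, built from S8, O9 and the second oxygen, and an open-chain diene with the carbon chain C1, C6, C2, C4. C1 and C4 are its methylene ends, the methyl group stays on C2, and the bromine atom or the methoxycarbonyl group stays on C6.

The two barriers have the same kind of zero: the reactant at its lowest located minimum; a gap is called only where it is larger than 1.0 kcal/mol; the geometries come from the gas phase for both media; electronic energy and the level B3LYP-D3(BJ)/def2-SVP apply to every barrier here.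

In the gas phase one finds a barrier of 21.7 kcal/mol for the bromo member and of 17.4 kcal/mol for the methoxycarbonyl member; the gap is 4.3 kcal/mol, and the lower barrier is the methoxycarbonyl member's.

In a conductor-like polarizable continuum model of toluene, the bromo member has a barrier of 21.3 kcal/mol and the methoxycarbonyl member one of 18.0 kcal/mol; between the two lies a gap of 3.3 kcal/mol, the methoxycarbonyl member being the lower.

Set against the gas phase, the conductor-like model of toluene moves the bromo member's barrier by -0.4 kcal/mol and the methoxycarbonyl member's by +0.6 kcal/mol; the gap between the two, counted as the methoxycarbonyl member's barrier less the bromo member's, changes from -4.3 kcal/mol to -3.3 kcal/mol, by 1.0 kcal/mol.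

With 306 pairs of 266 reactions of this class counted, the sizes of the moves have these medians: 0.3 kcal/mol for a barrier, 0.2 kcal/mol for a gap; for eight of ten gaps the move is 0.5 kcal/mol or less; of the 158 pairs whose gap is called in the gas phase, the order in the conductor-like model of toluene is the same in 148, the reverse in none and too close to call in 10; this pair is one of those counted.

Where a further pair of the class comes in, carry the gap over from the gas phase to the conductor-like model of toluene unchanged and allow 0.5 kcal/mol, which covers eight cases of ten; against a gap's 0.2 kcal/mol, a barrier's own median move is 0.3 kcal/mol: more, but not twice as much; the 0.5 kcal/mol comes from the spread of the gaps' moves and says nothing of the error of the continuum model.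

This pair's own move of the gap, 1.0 kcal/mol, lies beyond the 0.5 kcal/mol that covers eight cases of ten; the methoxycarbonyl member has the lower barrier in the gas phase and in the conductor-like model of toluene alike: the order holds.

How often such an estimate holds was counted on some computed cases of the class; for further cases it may hold less often.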